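`C[c:8]1[nH][c:3](N)[cH:5][cH:6]1`

One bond has to be made: C3-C8 forms across the five-membered ring of `C[c:8]1[nH][c:3](N)[cH:5][cH:6]1`. No bond of the drawn skeleton breaks. In the drawn structures, C3-C5 drops to a single bond, C8-C6 drops to a single bond, and C5-C6 rises to a double bond. C3 carries the amino group and C8 the methyl group, and both carbons are joined to the ring nitrogen. Once C3 and C8 are linked, the nitrogen bridges them in a three-membered ring, while C3, C5, C6 and C8 make up a four-membered ring with one double bond; the two small rings share the new bond in the bicyclic product `C[C@:8]12N[C@@:3]1(N)[CH:5]=[CH:6]2`. At the saddle point the reacting atoms C3 and C8 form a ring of three atoms with the bridging nitrogen.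

The saddle point and the minima on both sides of it were optimised at B3LYP-D3(BJ)/def2-SVP in the gas phase; every other level enters as a single point on those geometries. Two questions are open. How high is the climb from the monocycle to the saddle point? How much does that number move when the level is changed while the geometries stay as they are?

An energy needs its convention: energies are given in electronic energy at B3LYP-D3(BJ)/def2-SVP in the gas phase, unless something else is named, and a barrier is counted from the minimum at the reactant end of the path. For the ring closure the calculation finds that on the geometries optimised at B3LYP-D3(BJ)/def2-SVP, the saddle point's and those of the minima on both sides, the barrier in electronic energy above the minimum at the reactant end of the path in the gas phase comes to 97.2 kcal/mol at B3LYP-D3(BJ)/def2-SVP, 97.6 kcal/mol at B3LYP/def2-SVP and 95.8 kcal/mol at M06-2X/def2-TZVP.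

The reaction energies are taken in the same order of levels. The geometry's own level yields a reaction energy in electronic energy between the minima at the two ends of the path at B3LYP-D3(BJ)/def2-SVP in the gas phase that comes to 81.3 kcal/mol. The single points then give a reaction energy in electronic energy between the minima at the two ends of the path at B3LYP/def2-SVP//B3LYP-D3(BJ)/def2-SVP in the gas phase that comes to 81.3 kcal/mol. The third value is a reaction energy in electronic energy between the minima at the two ends of the path at M06-2X/def2-TZVP//B3LYP-D3(BJ)/def2-SVP in the gas phase that comes to 75.8 kcal/mol.

The shifts of the barrier against the geometry's own level come next, again level by level. For the first change, in electronic energy in the gas phase, the change from B3LYP-D3(BJ)/def2-SVP to B3LYP/def2-SVP//B3LYP-D3(BJ)/def2-SVP moves the barrier, counted from the minimum at the reactant end of the path, by 0.4 kcal/mol, which counts as about the same. For the second change, in electronic energy in the gas phase, the change from B3LYP-D3(BJ)/def2-SVP to M06-2X/def2-TZVP//B3LYP-D3(BJ)/def2-SVP lowers the barrier, counted from the minimum at the reactant end of the path, by 1.3 kcal/mol.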